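`O=[C:8]1[CH:2]=[C:6](c2ccccn2)[C@@H:4]1F`

A: A four-membered ring stands at the centre of the reactant. Going round it, C8 carries the carbonyl oxygen, C2 carries one hydrogen, C6 carries the pyridyl ring, and C4 carries the fluorine and one hydrogen.

B: And the step itself?

A: The step as drawn is `O=[C:8]1[CH:2]=[C:6](c2ccccn2)[C@@H:4]1F>>O=[C:8]=[CH:2]/[C:6](c1ccccn1)=[CH:4]/F`.

B: Which bonds are involved?

A: C8-C4 breaks. C8-C2 rises to a double bond, C6-C4 rises to a double bond, and C2-C6 drops to a single bond. C8 keeps its oxygen, and C4 keeps its fluorine. As drawn, from left to right, this step is an electrocyclic ring opening of a cyclobutenone to a vinylketene.

B: What would one expect from the structures alone?

A: The forecaster reasoned that the fluorine on C4 would rotate outward, away from the ketene. It argued that this mode would be the electronically favoured one. It thought the pyridyl ring on C6 would conjugate with the ketene and the new double bond. The forecaster expected these effects to keep the barrier down.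

B: And the shape of the path?

A: The forecaster reasoned that the step would release energy through the opening of the ring and through conjugation. It expected the transition state to sit roughly midway along the bond cleavage, with neither early nor late character. The forecaster assumed that the electronic changes would be coupled to the one bond breaking, so the path should pass smoothly through a single stage.

B: Then follow the path. Which bond do we watch?

A: C8-C4, the bond that breaks. Barriers are counted from the minimum at the reactant end of the path; unless something else is named they are given in electronic energy, in the gas phase, at B3LYP-D3(BJ)/def2-SVP. Bond orders are Wiberg bond orders in the IAO basis. Along C8-C4, at 51% of the stretch of the path in which the bonds change the electronic energy at B3LYP-D3(BJ)/def2-SVP in the gas phase is 19.9 kcal/mol above the minimum at the reactant end of the path, with C8-C4 at 1.98 Å (bond order 0.57).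

B: Where does the transition state lie?

A: The transition state lies at 62% of the stretch of the path in which the bonds change.

B: How high is it?

A: The calculation gives a 21.8 kcal/mol barrier in electronic energy above the minimum at the reactant end of the path at B3LYP-D3(BJ)/def2-SVP in the gas phase. Beside it stands a 26.0 kcal/mol barrier in electronic energy above the minimum at the reactant end of the path at ωB97M-V/def2-TZVP//B3LYP-D3(BJ)/def2-SVP in the gas phase.

B: And the forecast for the height?

A: The blind forecast of 27.0 kcal/mol for the barrier in electronic energy above the minimum at the reactant end of the path at B3LYP-D3(BJ)/def2-SVP in the gas phase lies 5.2 kcal/mol over the calculated value.

B: The place of the saddle point?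

A: On that, the blind forecast that the transition state would be central holds: judged by how far the bond changes have come, the transition state is central.

B: And the course of the bonds?

A: The forecast that the path would run in one stage holds: along the path the bonds change in one stage.

B: Then C8-C4 once more, beyond the saddle point?

A: At 99% of the stretch of the path in which the bonds change the electronic energy at B3LYP-D3(BJ)/def2-SVP in the gas phase is 10.4 kcal/mol above the minimum at the reactant end of the path, with C8-C4 at 2.46 Å (bond order 0.09). The point at 99% of that stretch is not the path's end: its energy stands 12.7 kcal/mol above the minimum at the product end of the path. For the whole step the calculation has a reaction energy in electronic energy between the minima at the two ends of the path at B3LYP-D3(BJ)/def2-SVP in the gas phase that comes to -2.3 kcal/mol. This step's reaction energy is better taken from ωB97M-V/def2-TZVP, which on the same geometries gives +2.6 kcal/mol. In electronic energy the step is therefore uphill, not downhill.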